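At the reactant end of the path every bond is as drawn on the left of the reaction: `Brc1ccc([C:5]#[N+:9][CH2-:4])cc1.CC[C:1](C(F)(F)F)=[O:8]>>CC[C@@:1]1(C(F)(F)F)[C:5](c2ccc(Br)cc2)=[N:9][CH2:4][O:8]1`.

The step drawn here, read from left to right, is a 1,3-dipolar cycloaddition of a nitrile ylide to a carbonyl group.

The first partner is `[CH2-:4][N+:9]#[C:5]c1ccc(Br)cc1`. Its bromophenyl ring carries C5, C5 is triply bonded to N9, and N9 is singly bonded to the methylene carbon C4. N9 bears a formal positive charge and C4 a formal negative one. The second partner is `CC[C:1](=[O:8])C(F)(F)F`. Its C1 carries an ethyl group and a trifluoromethyl group and is doubly bonded to O8.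

On the right stands `CC[C@:1]1(C(F)(F)F)[O:8][CH2:4][N:9]=[C:5]1c1ccc(Br)cc1`. This molecule holds a five-membered ring with one oxygen and one nitrogen in it. Two bonds form, C5-C1 and C4-O8, and they close that ring. Going round it, the atoms run C1, C5, N9, C4, O8 and back to C1. C1-O8 drops to a single bond. C5 is doubly bonded to N9 on this side, and the formal charges on N9 and C4 are gone. The bromophenyl ring stays on C5, and the ethyl and trifluoromethyl groups stay on C1.

The changes can be followed through lengths and bond orders, and the charges are IAO charges and the bond orders are of Wiberg's kind, in the IAO basis.

Where on the path does the transition state lie? The transition state is reached at 37% of the stretch of the path in which the bonds change.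

How far have the bond changes come at that point? Judged by how far the bond changes have come at the transition state, 22% on average (under 40% early, over 60% late), the transition state is early; the per cent of the stretch says where it lies on the way, which is another measure. The path runs in one stage.

For the heights, energies are given in electronic energy at B3LYP-D3(BJ)/def2-SVP in the gas phase and a barrier is counted from the complex of the two partners, unless something else is named. How high does the transition state stand? The climb comes out as a 1.8 kcal/mol barrier at B3LYP-D3(BJ)/def2-SVP in the gas phase, in electronic energy, above the complex of the two partners. Beside it stands a 2.0 kcal/mol barrier at ωB97M-V/def2-TZVP//B3LYP-D3(BJ)/def2-SVP in the gas phase, in electronic energy, above the complex of the two partners.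

What do C5-C1 and C4-O8 measure near the middle of the stretch? 49% into the stretch of the path in which the bonds change, the electronic energy at B3LYP-D3(BJ)/def2-SVP in the gas phase stands at 1.0 kcal/mol above the complex of the two partners; C5-C1 is 2.07 Å long (bond order 0.47), C4-O8 is 2.21 Å long (0.27).

And what do C5-C1 and C4-O8 measure toward the close of the stretch? 97% into that stretch the energy stands at -37.4 kcal/mol; C5-C1 is 1.68 Å long (bond order 0.89), C4-O8 is 1.54 Å long (0.86). From the point at 97% of that stretch the energy has 12.0 kcal/mol yet to fall to the minimum at the product end of the path. The calculation gives a reaction energy of -49.4 kcal/mol at B3LYP-D3(BJ)/def2-SVP in the gas phase, in electronic energy, between the minima at the two ends of the path. This step's reaction energy is better taken from ωB97M-V/def2-TZVP, which on the same geometries gives -56.9 kcal/mol.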